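In `CC(C)/[CH:8]=[S+:9]/[O-:3]` the carbon C8 carries an isopropyl group and one hydrogen and is double-bonded to S9, which bears the formal positive charge; O3, bonded to S9, bears the formal negative charge. In `Clc1cccc([CH:5]=[CH2:2])c1` the carbon C5 carries an aryl ring bearing chlorine, and C2 is the methylene end of the alkene. The two ends of the three-atom chain, C8 and O3, meet the two alkene carbons, and the ring that closes has five atoms: C8, S9, O3, C2 and C5. Two orientations are open. In the paths named substituted carbon at carbon, C8-C5 forms and O3-C2 forms. In the paths named substituted carbon at oxygen, C8-C2 forms and O3-C5 forms. In every path C8-S9 drops to a single bond and C5-C2 drops to a single bond. Each orientation comes in an exo and an endo form, which gives four products: `CC(C)[C@@H]1SOC[C@H]1c1cccc(Cl)c1` from exo at carbon, `CC(C)[C@H]1SOC[C@H]1c1cccc(Cl)c1` from endo at carbon, `CC(C)[C@@H]1C[C@H](c2cccc(Cl)c2)OS1` from endo at oxygen and `CC(C)[C@@H]1C[C@@H](c2cccc(Cl)c2)OS1` from exo at oxygen.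

The forecaster reasoned that C8 would be the electrophilic end and that O3 would be the nucleophilic end. It reasoned that the alkene would be nucleophilic at C2, since attack there would leave positive character on C5. The forecaster expected that C8 would pair with C2 and O3 with C5. It argued that the isopropyl and aryl groups would stand on neighbouring ring atoms in the at-carbon paths and that C2 would separate them in the at-oxygen paths. The forecaster thought that the exo approach would keep the aryl ring clear of the isopropyl group. It judged that the endo approach would carry a penalty and that this penalty would be larger in the at-carbon pairing. The forecaster expected that the barriers would run from exo at oxygen through endo at oxygen and exo at carbon to endo at carbon in rising order.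

Barriers are counted from the separated molecules; unless something else is named they are given in electronic energy, in the gas phase, at ωB97M-V/def2-TZVP//B3LYP-D3(BJ)/def2-SVP. The blind forecast that the barriers would rise in the order the exo substituted carbon at oxygen path, the endo substituted carbon at oxygen path, the exo substituted carbon at carbon path and the endo substituted carbon at carbon path does not hold: in rising order of the barrier in electronic energy above the separated molecules at ωB97M-V/def2-TZVP//B3LYP-D3(BJ)/def2-SVP in the gas phase: the endo substituted carbon at oxygen path, 15.3 kcal/mol; the endo substituted carbon at carbon path, 16.6 kcal/mol, and the exo substituted carbon at oxygen path, 17.5 kcal/mol, about the same; the exo substituted carbon at carbon path, 18.7 kcal/mol.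

What do the four saddle points look like? In each of them the reacting atoms form a ring of five atoms. Bond orders are Wiberg bond orders in the IAO basis, at B3LYP-D3(BJ)/def2-SVP. The bonds to compare on the at-oxygen side are C8-C2 and O3-C5. The first structure has lengths of 2.10 Å for C8-C2 and 2.47 Å for O3-C5 at the transition state of the endo substituted carbon at oxygen path. There, C8-C2 has covered 46% of the way to its product bond order, and O3-C5 has covered 20% of the way to its product bond order. At the transition state of the endo substituted carbon at oxygen path, C8-C2 is further along than O3-C5. Its exo counterpart has lengths of 2.08 Å for C8-C2 and 2.40 Å for O3-C5 at the transition state of the exo substituted carbon at oxygen path. Here, C8-C2 has covered 46% of the way to its product bond order, and O3-C5 has covered 24% of the way to its product bond order. At the transition state of the exo substituted carbon at oxygen path, C8-C2 is further along than O3-C5. On the at-carbon side the bonds to compare are C8-C5 and O3-C2. The exo structure has lengths of 2.33 Å for C8-C5 and 2.01 Å for O3-C2 at the transition state of the exo substituted carbon at carbon path. There, C8-C5 has covered 33% of the way to its product bond order, and O3-C2 has covered 41% of the way to its product bond order. The endo structure has lengths of 2.32 Å for C8-C5 and 1.98 Å for O3-C2 at the transition state of the endo substituted carbon at carbon path. Here, C8-C5 has covered 34% of the way to its product bond order, and O3-C2 has covered 43% of the way to its product bond order. The transition state is early in all four paths.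

Now the two endo paths side by side. At ωB97M-V/def2-TZVP, the endo substituted carbon at oxygen path is favoured over the endo substituted carbon at carbon path, of the paths computed. The barrier in electronic energy above the separated molecules at ωB97M-V/def2-TZVP//B3LYP-D3(BJ)/def2-SVP in the gas phase of the endo substituted carbon at carbon path lies 1.3 kcal/mol above that of the endo substituted carbon at oxygen path. Within the at-oxygen orientation, the barrier in electronic energy above the separated molecules at ωB97M-V/def2-TZVP//B3LYP-D3(BJ)/def2-SVP in the gas phase of the exo substituted carbon at oxygen path lies 2.2 kcal/mol above that of the endo substituted carbon at oxygen path. Across all four paths the spread comes to a range of 3.4 kcal/mol between the lowest and the highest value of the barrier in electronic energy above the separated molecules at ωB97M-V/def2-TZVP//B3LYP-D3(BJ)/def2-SVP in the gas phase in the series. The levels tried are divided on this verdict. Beside these values stand a barrier of 3.5 kcal/mol in electronic energy above the separated molecules at B3LYP-D3(BJ)/def2-SVP in the gas phase on the endo substituted carbon at oxygen path and a barrier of 4.9 kcal/mol in electronic energy above the separated molecules at B3LYP-D3(BJ)/def2-SVP in the gas phase on the endo substituted carbon at carbon path.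

Next come the four products. In rising order of the reaction energy in electronic energy between the separate, relaxed molecules of the two sides at ωB97M-V/def2-TZVP//B3LYP-D3(BJ)/def2-SVP in the gas phase: the endo substituted carbon at oxygen path, -35.9 kcal/mol, and the exo substituted carbon at oxygen path, -35.6 kcal/mol, about the same; the exo substituted carbon at carbon path, -34.4 kcal/mol, and the endo substituted carbon at carbon path, -33.9 kcal/mol, about the same. Does the reaction energy go along with the barrier here? Among the four paths, in every pair that differs in both, the lower barrier in electronic energy above the separated molecules at ωB97M-V/def2-TZVP//B3LYP-D3(BJ)/def2-SVP in the gas phase goes with the lower reaction energy between the separate, relaxed molecules of the two sides; in two further pairs the barrier differs though the reaction energy does not.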